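On seeing `Fc1cccc([N:2]=[N+:4]=[N-:7])c1.C[C:1]#[C:3]C(F)(F)F>>C[c:1]1[n:7][n:4][n:2](-c2cccc(F)c2)[c:3]1C(F)(F)F`, the forecaster thought the linear azide chain would have to bend and the triple bond would have to bend too before much bonding paid back.

The step drawn here, read from left to right, is a 1,3-dipolar cycloaddition of an azide to an alkyne.

Quick reading of the drawing, for my own later use. Partner A is `[N-:7]=[N+:4]=[N:2]c1cccc(F)c1`, which bears N2, N4 and N7, and partner B is `C[C:1]#[C:3]C(F)(F)F`, which bears C1 and C3. In partner A, N2 is the nitrogen bonded to the ring with the meta fluorine, N7 is the terminal nitrogen, and N4 stands between them. In partner B, C1 bears the methyl group and C3 bears the trifluoromethyl group. The two bonds drawn as new are N2-C3 and N7-C1. The drawn product holds a five-membered ring with three nitrogens in a row.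

The forecaster expected that bending cost to be the main part of the barrier. It reasoned that the electron-poor alkyne should offset part of that intrinsic cost. It thought the meta fluorine should lower the donor ability of the azide a little, which would raise the barrier slightly. It reasoned that the methyl group on C1 should add a small cost near N7-C1. The forecaster judged that these items would come down to a single estimate for the barrier above the complex of the two partners.

The forecaster reasoned that the substituents should decide how the two forming bonds differ. The forecaster mistakenly argued that N7 should carry the largest coefficient of the filled orbital of the azide and should be the more nucleophilic end, when in an azide both are true of the substituted nitrogen, here N2. It reasoned that the trifluoromethyl group on C3 should withdraw electron density and make the remote carbon C1 the more electrophilic site. The forecaster concluded that N7-C1 should be the more advanced bond at the transition state, and that N2-C3 should stay the longer one. The forecaster pictured both bonds still clear of their final lengths, with the ring clearly bending into shape. The forecaster judged that the transition state should sit centrally along the path.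

Now to the computed saddle point. It has a single imaginary frequency of 381i cm-1. Along the path the bonds change in one stage. Looking at the motion itself, N2-C3 makes up 29% of the stretching of the two forming bonds in the imaginary mode, and N7-C1 makes up 71% of the stretching of the two forming bonds in the imaginary mode.

How long are the two forming bonds there? Start with the bond from the aryl-bearing nitrogen. The optimised structure has N2-C3 at 2.20 Å at the transition state. The forecast of 2.30 Å for N2-C3 came out 0.10 Å too long, which counts as a hit. Over at the methyl-bearing carbon, the same structure has N7-C1 at 2.12 Å. The forecast of 2.15 Å for N7-C1 came out 0.03 Å too long, which counts as a hit. Side by side, N2-C3 at the transition state, 2.20 Å, is longer than N7-C1, 2.12 Å. For scale, the ring in the product has N2-C3 at 1.37 Å at the product end of the path and N7-C1 at 1.36 Å.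

How far have the bonds come? A note on terms before going on: the bond orders are of Wiberg's kind, in the IAO basis and the charges are IAO charges, at B3LYP-D3(BJ)/def2-SVP. The two forming bonds show N2-C3 with a bond order of 0.26 at the transition state and N7-C1 with a bond order of 0.31. Inside the partners the calculation has N4-N7 with a bond order of 2.11 and C3-C1 with a bond order of 2.44. Converted to progress, N2-C3 stands at 22% of its change in bond order, and N7-C1 stands at 23% of its change in bond order. On average the two forming bonds stand at 23% of their change in bond order. The pair comes with a synchronicity of 0.96 at the transition state. At the transition state, N7-C1 and N2-C3 are about equally far along. The blind forecast that the transition state would be central does not hold: the saddle point is early.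

What do the frontier orbitals look like? Partner A has the HOMO of partner A at -6.6 eV at B3LYP-D3(BJ)/def2-SVP and the LUMO of partner A at -1.3 eV at B3LYP-D3(BJ)/def2-SVP. Partner B has the HOMO of partner B at -8.2 eV at B3LYP-D3(BJ)/def2-SVP and the LUMO of partner B at 0.1 eV at B3LYP-D3(BJ)/def2-SVP. Across the pair stand a gap of 6.7 eV from the HOMO of partner A to the LUMO of partner B at B3LYP-D3(BJ)/def2-SVP and a gap of 6.9 eV from the HOMO of partner B to the LUMO of partner A at B3LYP-D3(BJ)/def2-SVP.

And the energy? Unless something else is named, an energy here is an enthalpy at ωB97M-V/def2-TZVP on geometries from B3LYP-D3(BJ)/def2-SVP in the gas phase and a barrier is counted from the complex of the two partners. Reshaping the azide comes at 18.6 kcal/mol of electronic energy to distort partner A into its transition-state shape at B3LYP-D3(BJ)/def2-SVP in the gas phase. The alkyne needs 10.5 kcal/mol of electronic energy to distort partner B into its transition-state shape at B3LYP-D3(BJ)/def2-SVP in the gas phase. Between the two, the calculation has an electronic interaction energy of -16.7 kcal/mol between the two distorted partners at the transition state at B3LYP-D3(BJ)/def2-SVP in the gas phase. End to end, the step shows a reaction energy of -64.3 kcal/mol in enthalpy between the minima at the two ends of the path at ωB97M-V/def2-TZVP//B3LYP-D3(BJ)/def2-SVP in the gas phase. One figure for the climb is a barrier that comes to 12.5 kcal/mol in electronic energy above the separated molecules at B3LYP-D3(BJ)/def2-SVP in the gas phase. The final figure is a barrier that comes to 21.6 kcal/mol in enthalpy above the complex of the two partners at ωB97M-V/def2-TZVP//B3LYP-D3(BJ)/def2-SVP in the gas phase. The blind forecast of 24.0 kcal/mol for the barrier in enthalpy above the complex of the two partners at ωB97M-V/def2-TZVP//B3LYP-D3(BJ)/def2-SVP in the gas phase came out 2.4 kcal/mol too high.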